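Start with what is drawn. In the reactant `C/[C:5](=[CH:1]\N)[CH:6](O)[OH:2]`, C5 carries a methyl group and is double-bonded to C1, which bears an amino group and one hydrogen. On the other side of C5 stands C6, a carbon with one hydrogen and two hydroxyl groups; one of these oxygens is O2. In the product `C/[C:5]([C@H:1](N)[OH:2])=[CH:6]\O`, O2 stands on C1, next to the amino group, and C6 keeps a single hydroxyl group.

So a whole hydroxyl group moves from one end of a three-carbon chain to the other. C1-O2 forms and C6-O2 breaks. C5-C1 drops to a single bond and C6-C5 rises to a double bond. The methyl group on C5 and the amino group on C1 stay where they are. At the saddle point the reacting atoms C1, C5, C6 and O2 form a ring of four atoms.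

What does such a shift of a hydroxyl group cost, and how does the answer depend on the level named beside it? The saddle point and the minima on both sides were optimised at one level, and every other level is a single point on those structures. For the energies, the level is B3LYP-D3(BJ)/def2-SVP in the gas phase and the energies are given in electronic energy, unless something else is named; a barrier is counted from the minimum at the reactant end of the path.

At the level of the geometries the calculation finds a barrier of 57.2 kcal/mol in electronic energy above the minimum at the reactant end of the path at B3LYP-D3(BJ)/def2-SVP in the gas phase. The product end of the path lies at a 5.2 kcal/mol reaction energy in electronic energy between the minima at the two ends of the path at B3LYP-D3(BJ)/def2-SVP in the gas phase.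

The next level to ask about keeps the name and the basis set and leaves out the dispersion term. Here the step has a barrier of 58.1 kcal/mol in electronic energy above the minimum at the reactant end of the path at B3LYP/def2-SVP//B3LYP-D3(BJ)/def2-SVP in the gas phase. Set against the starting level, in electronic energy in the gas phase, the change from B3LYP-D3(BJ)/def2-SVP to B3LYP/def2-SVP//B3LYP-D3(BJ)/def2-SVP moves the barrier, counted from the minimum at the reactant end of the path, by 0.8 kcal/mol, which counts as about the same. Between the two ends this level puts a 5.4 kcal/mol reaction energy in electronic energy between the minima at the two ends of the path at B3LYP/def2-SVP//B3LYP-D3(BJ)/def2-SVP in the gas phase.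

Then come the two levels with the triple-zeta basis set. What do they make of the same hydroxyl shift? One of them yields a barrier of 60.7 kcal/mol in electronic energy above the minimum at the reactant end of the path at M06-2X/def2-TZVP//B3LYP-D3(BJ)/def2-SVP in the gas phase, along with a 5.9 kcal/mol reaction energy in electronic energy between the minima at the two ends of the path at M06-2X/def2-TZVP//B3LYP-D3(BJ)/def2-SVP in the gas phase. As for the shift, in electronic energy in the gas phase, the change from B3LYP-D3(BJ)/def2-SVP to M06-2X/def2-TZVP//B3LYP-D3(BJ)/def2-SVP raises the barrier, counted from the minimum at the reactant end of the path, by 3.5 kcal/mol.

The other one returns a barrier of 56.6 kcal/mol in electronic energy above the minimum at the reactant end of the path at ωB97M-V/def2-TZVP//B3LYP-D3(BJ)/def2-SVP in the gas phase, along with a 5.6 kcal/mol reaction energy in electronic energy between the minima at the two ends of the path at ωB97M-V/def2-TZVP//B3LYP-D3(BJ)/def2-SVP in the gas phase. For this final comparison, in electronic energy in the gas phase, the change from B3LYP-D3(BJ)/def2-SVP to ωB97M-V/def2-TZVP//B3LYP-D3(BJ)/def2-SVP moves the barrier, counted from the minimum at the reactant end of the path, by 0.6 kcal/mol, which counts as about the same.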